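Student: In `c1cc([B:5](c2ccoc2)[CH:1]2[CH:9]=[CH:7][CH:3]=[CH:2]2)co1>>c1cc([B:5](c2ccoc2)[CH:9]2[CH:7]=[CH:3][CH:2]=[CH:1]2)co1`, which bonds have to change, and how far does the barrier of this step shift between two kinds of calculation?

Tutor: B5-C1 has to break and B5-C9 has to form. The step drawn here, read from left to right, is a [1,5]-sigmatropic shift of a boryl group around a cyclopentadiene ring. The molecules on the two sides of this step are the same, though atoms have changed places: the step is degenerate. Let us read the reactant with care, since everything in the step starts from its drawing. The five-membered ring runs from C1 to C9, C7, C3 and C2, and then closes back onto C1. C1 is the saturated carbon of that ring: it carries one hydrogen and the boron atom B5, and its two ring neighbours are C9 and C2. The ring has two double bonds as drawn, C9-C7 and C3-C2, and the single bond C7-C3 joins them. C9 carries one hydrogen and is bonded directly to C1. B5 has three neighbours and no formal charge: C1 and one carbon in each of two furan rings. Each furan ring is joined to boron through a ring carbon that is not bonded to the ring oxygen. In the product, C9 is the saturated ring carbon, bearing B5 and a hydrogen, while C1 bears a hydrogen and has a new double bond to C2. C7-C3 rises to a double bond, and C9-C7 and C3-C2 each drop to a single bond.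

Both barriers are electronic energies in the gas phase, counted from the reactant at its lowest located minimum, on geometries from B3LYP-D3(BJ)/def2-SVP. At B3LYP/def2-SVP this step's barrier is 7.2 kcal/mol, at B3LYP-D3(BJ)/def2-SVP 6.8 kcal/mol: a move by -0.4 kcal/mol. In its class the 92 steps computed alike have a median move of +0.1 kcal/mol; between -0.9 kcal/mol and +0.8 kcal/mol fall eight of ten moves: this step lies inside that span. The class's median move is small, +0.1 kcal/mol, so it is the allowance that counts; for a next step of this class computed alike, add the class's median to its barrier at B3LYP/def2-SVP and allow 1.0 kcal/mol either way for the barrier at B3LYP-D3(BJ)/def2-SVP: among the steps counted the allowance covered eight of ten or more. With no median added, this step's two barriers, 7.2 kcal/mol and 6.8 kcal/mol, are 0.4 kcal/mol apart; once the median is added the distance is 0.5 kcal/mol (the sum: 7.3 kcal/mol): within the allowance; on this step the median added makes the miss larger, not smaller. This step does not belong to the 92 steps counted.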